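The task is to follow the step below from its structures to its energies and to say where its transition state lies and in what order its bonds change. In `CS[C:4](=[S:3])[O:6][C:5]1(C2CC2)CC[CH2:9]1>>CS[C:4]([SH:3])=[O:6].C1CC1[C:5]1=[CH:9]CC1`, C5 is a ring carbon bearing O6 and a cyclopropyl group, and C9, next to it in the ring, bears H9. O6 links C5 to C4, and C4 also carries double-bonded S3 and a methylsulfanyl group. The reactant holds one four-membered carbon ring and one three-membered carbon ring. On the right of the arrow stand two molecules: one keeps both carbon rings, with C5 and C9 now doubly bonded; the other holds C4 with double-bonded O6, the methylsulfanyl group and S3 bearing the former H9.

Reading the two sides against each other, H9-S3 forms, while H9-C9 breaks and C5-O6 breaks. C9-C5 rises to a double bond, O6-C4 rises to a double bond, and C4-S3 drops to a single bond. At the transition state the reacting atoms form a ring of six atoms. The step drawn here, read from left to right, is a Chugaev elimination.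

What the drawing leaves open is where on the path the transition state lies, how high it stands, and whether the bonds change in concert or in turn. Two conventions apply from here on. Unless the sentence names something else, read every energy as electronic energy at B3LYP-D3(BJ)/def2-SVP in the gas phase and every barrier as measured from the minimum at the reactant end of the path. Bond orders are Wiberg bond orders in the IAO basis.

Along the path, the bonds to watch are C5-O6, H9-C9 and H9-S3. Once 26% of the stretch of the path in which the bonds change lies behind, the electronic energy at B3LYP-D3(BJ)/def2-SVP in the gas phase has come to 22.4 kcal/mol above the minimum at the reactant end of the path; H9-S3 measures 2.24 Å (bond order 0.07), H9-C9 measures 1.11 Å (0.86), C5-O6 measures 1.89 Å (0.50).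

Where does the transition state lie? The transition state comes at 57% of the stretch of the path in which the bonds change. How high does it stand? The climb to it comes out as a 27.0 kcal/mol barrier in electronic energy above the minimum at the reactant end of the path at B3LYP-D3(BJ)/def2-SVP in the gas phase. Beside that barrier stands a 33.9 kcal/mol barrier in electronic energy above the minimum at the reactant end of the path at ωB97M-V/def2-TZVP//B3LYP-D3(BJ)/def2-SVP in the gas phase. How far have the forming and breaking bonds come there on average? At the transition state the three forming and breaking bonds stand, on average, at 42% of their change in bond order; under 40% counts as early and over 60% as late, so it is central; the per cent of the stretch measures something else, the place on the way.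

The path has a single stage. Do the bonds change together or one after the other? Along the path C5-O6 changes before H9-C9, and along the path H9-C9 and H9-S3 change together. At what place on the stretch has each bond made half of its change? C5-O6 has made half of its change by 32% of the stretch of the path in which the bonds change, H9-C9 has made half of its change by 81% of that stretch, and H9-S3 has made half of its change by 82% of that stretch.

Next, H9-C9 and H9-S3 are the bonds to read, with C5-O6 beside them. Once 75% of the stretch of the path in which the bonds change lies behind, the electronic energy at B3LYP-D3(BJ)/def2-SVP in the gas phase has come to 26.3 kcal/mol above the minimum at the reactant end of the path; H9-S3 measures 1.85 Å (bond order 0.32), H9-C9 measures 1.24 Å (0.59), C5-O6 measures 2.45 Å (0.08). At 75% of that stretch the path is not yet at its end: the energy there lies 17.0 kcal/mol above the minimum at the product end of the path. For the whole step the calculation gives a reaction energy that comes to 9.3 kcal/mol in electronic energy between the minima at the two ends of the path at B3LYP-D3(BJ)/def2-SVP in the gas phase.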